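In `C[N:1]=[N+:8]=[N-:6].CC(=O)O[CH:2]=[CH2:3]>>CC(=O)O[C@H:2]1[N:6]=[N:8][N:1](C)[CH2:3]1`, a methyl group sits on N1, one end of the azide chain N1, N8, N6. N8 is the central nitrogen and carries the formal positive charge, and N6 is the bare terminal nitrogen with the formal negative charge. On the alkene, the single-bonded oxygen of the ester group sits on C2, while C3 is a methylene end with two hydrogens and no other substituent. The step drawn here, read from left to right, is a 1,3-dipolar cycloaddition of an azide to an alkene. Two bonds form, as drawn: N1-C3 joins the methyl-bearing nitrogen to the methylene end, and N6-C2 joins the terminal nitrogen to the carbon that holds the oxygen. N8 receives no new partner and stands between N1 and N6 in the new ring. C3-C2 drops to a single bond, and N1-N8 drops to a single bond. N8-N6 is drawn double on both sides. The product has a five-membered ring of C2, N6, N8, N1 and C3, with the methyl group still on N1 and the ester group still on C2, and both formal charges of the azide are gone from the drawing. C2 now holds four different groups, and the drawing gives it a defined configuration. The energies of the path remain open. For the path, unless something else is named, an energy here is an electronic energy at B3LYP-D3(BJ)/def2-SVP in the gas phase and a barrier is counted from the complex of the two partners. Throughout, by bond order is meant the Wiberg bond order in the IAO basis, by charge the IAO charge. The path runs in one stage. The pairs of atoms to look at along the stretch are N1 with C3 and N6 with C2. 24% of the way along the stretch of the path in which the bonds change, the electronic energy at B3LYP-D3(BJ)/def2-SVP in the gas phase lies 15.5 kcal/mol above the complex of the two partners; N1-C3 measures 2.30 Å (bond order 0.16), N6-C2 measures 2.38 Å (0.14). Where does the transition state lie on this stretch? The transition state comes at 43% of the stretch of the path in which the bonds change. How high is the barrier at that point? The calculation gives a 19.4 kcal/mol barrier in electronic energy above the complex of the two partners at B3LYP-D3(BJ)/def2-SVP in the gas phase, set beside a 22.6 kcal/mol barrier in electronic energy above the complex of the two partners at ωB97M-V/def2-TZVP//B3LYP-D3(BJ)/def2-SVP in the gas phase. How far have N1-C3 and N6-C2 changed there? The two forming bonds have made 35% of their change in bond order at the transition state, on average: by that measure (under 40% early, over 60% late) it is early; where it lies on the way, in per cent of the stretch, is another measure. Past the transition state, the same atoms come back into view: N1 with C3, N6 with C2. 96% of the way along the stretch of the path in which the bonds change, the electronic energy at B3LYP-D3(BJ)/def2-SVP in the gas phase lies 15.9 kcal/mol below the complex of the two partners; N1-C3 measures 1.56 Å (bond order 0.92), N6-C2 measures 1.63 Å (0.90). The point at 96% of that stretch is not the path's end: its energy stands 7.9 kcal/mol above the minimum at the product end of the path. The step comes with a reaction energy that comes to -23.8 kcal/mol in electronic energy between the minima at the two ends of the path at B3LYP-D3(BJ)/def2-SVP in the gas phase.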